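The reaction as drawn is `C[CH2:5][OH:8].CC(=O)OC[C:3](C(F)F)=[O:9]>>C[CH:5]=[O:8].CC(=O)OC[C@@H:3](C(F)F)[OH:9]`. Two molecules stand on the left. C5 carries a methyl group, the hydroxyl oxygen O8 with its hydrogen H8, and two hydrogens, one of which is H5. C3 is a carbonyl carbon, doubly bonded to O9. Its neighbours are a difluoromethyl group and a methylene group whose oxygen belongs to the ester group.

What changes between the two sides? The step drawn here, read from left to right, is an uncatalysed transfer of two hydrogens from an alcohol to a carbonyl group. On the alcohol side, H5-C5 breaks and O8-H8 breaks. On the carbonyl side, H5-C3 forms and H8-O9 forms. C5-O8 gains double-bond character, and C3-O9 drops to a single bond.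

The saddle point of this transfer and the minima on both sides were optimised at B3LYP-D3(BJ)/def2-SVP, and every other level here is a single point on those geometries. How high is the barrier, and how far does its number differ from level to level? And what happens to the reaction energy?

The height comes first. From here on, the level is B3LYP-D3(BJ)/def2-SVP in the gas phase, the energies are given in electronic energy and a barrier is counted from the separated molecules, unless something else is named. For this saddle point the calculation gives a 14.6 kcal/mol barrier at B3LYP-D3(BJ)/def2-SVP in the gas phase, in electronic energy, above the separated molecules. The first single point brings a 19.4 kcal/mol barrier at PBE0-D3(BJ)/def2-TZVP//B3LYP-D3(BJ)/def2-SVP in the gas phase, in electronic energy, above the separated molecules. The second single point yields a 25.0 kcal/mol barrier at ωB97X-D/def2-TZVP//B3LYP-D3(BJ)/def2-SVP in the gas phase, in electronic energy, above the separated molecules.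

Now the two ends of the step, with the saddle point left aside. The optimised molecules have a reaction energy of -9.6 kcal/mol at B3LYP-D3(BJ)/def2-SVP in the gas phase, in electronic energy, between the separate, relaxed molecules of the two sides. The first single point brings a reaction energy of -6.7 kcal/mol at PBE0-D3(BJ)/def2-TZVP//B3LYP-D3(BJ)/def2-SVP in the gas phase, in electronic energy, between the separate, relaxed molecules of the two sides. The second yields a reaction energy of -6.8 kcal/mol at ωB97X-D/def2-TZVP//B3LYP-D3(BJ)/def2-SVP in the gas phase, in electronic energy, between the separate, relaxed molecules of the two sides.

How far does each single-point barrier stand from the barrier at the geometry's own level? Taking the levels in the same order, in electronic energy in the gas phase, the change from B3LYP-D3(BJ)/def2-SVP to PBE0-D3(BJ)/def2-TZVP//B3LYP-D3(BJ)/def2-SVP raises the barrier, counted from the separated molecules, by 4.8 kcal/mol. For the remaining level, in electronic energy in the gas phase, the change from B3LYP-D3(BJ)/def2-SVP to ωB97X-D/def2-TZVP//B3LYP-D3(BJ)/def2-SVP raises the barrier, counted from the separated molecules, by 10.4 kcal/mol.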